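`CO/[CH:9]=[CH:5]\[CH:7]=[CH2:3].N#C/[CH:4]=[CH:2]/Cl>>CO[C@H:9]1[CH:5]=[CH:7][CH2:3][C@@H:4](C#N)[C@@H:2]1Cl`

`Cl/[CH:9]=[CH:5]\[CH:7]=[CH2:3].N#C/[CH:4]=[CH:2]/Cl>>N#C[C@@H:4]1[CH2:3][CH:7]=[CH:5][C@H:9](Cl)[C@H:2]1Cl`

As drawn, from left to right, either reaction is a Diels-Alder reaction.

Both reactions share one dienophile, an alkene whose carbon C4 carries a cyano group and whose carbon C2 carries a chlorine atom. Both dienes are built on the same four-carbon chain, C3, C7, C5 and C9, with C3 as a methylene end, double bonds at C3-C7 and C5-C9, and a single bond at C7-C5. Two bonds form, C3-C4 and C9-C2, and no bond breaks. C3-C7, C5-C9 and C4-C2 each drop to a single bond, and C7-C5 rises to a double bond. The one group that differs stands on C9: the methoxy member has a methoxy group there, attached through its oxygen, and the chloro member has a chlorine atom. C9 is one of the two diene carbons at which a new bond forms, and the varied group therefore sits directly on a reacting atom. Each product is a cyclohexene, a six-membered ring of C3, C4, C2, C9, C5 and C7. In the product of the methoxy member, the methoxy group on C9 stands next to the chlorine on C2; in the product of the chloro member, C9 and C2 each bear a chlorine atom.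

The two barriers have the same kind of zero: the separated molecules; two barriers that lie 1.0 kcal/mol or less apart count as too close to call; one set of geometries, from B3LYP-D3(BJ)/def2-SVP, serves both levels; the numbers compared are electronic energies in the gas phase.

At B3LYP-D3(BJ)/def2-SVP, the methoxy member has a barrier of 14.7 kcal/mol and the chloro member one of 18.5 kcal/mol; between the two lies a gap of 3.8 kcal/mol, the methoxy member being the lower.

At ωB97M-V/def2-TZVP one finds a barrier of 21.1 kcal/mol for the methoxy member and of 25.6 kcal/mol for the chloro member; the methoxy member's is the lower by 4.5 kcal/mol.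

Set against B3LYP-D3(BJ)/def2-SVP, ωB97M-V/def2-TZVP moves the methoxy member's barrier by +6.4 kcal/mol and the chloro member's by +7.1 kcal/mol; the chloro member's barrier less the methoxy member's makes a gap of +3.8 kcal/mol before the change and of +4.5 kcal/mol after, a move of 0.7 kcal/mol.

Among 3,504 counted pairs that 3,747 reactions of the class form, barriers move by 6.8 kcal/mol in the median, gaps by 0.4 kcal/mol, each taken without its sign; in eight of ten pairs the gap moves by 0.8 kcal/mol at most; of the 2,050 pairs whose gap is called at B3LYP-D3(BJ)/def2-SVP, the order at ωB97M-V/def2-TZVP is the same in 1,708, the reverse in 3 and too close to call in 339; this pair is one of those counted.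

If a further pair of this class is in question, the gap at B3LYP-D3(BJ)/def2-SVP carries over to ωB97M-V/def2-TZVP as it is, within 0.8 kcal/mol in eight cases of ten; against a gap's 0.4 kcal/mol, a barrier's own median move is 6.8 kcal/mol: twice as much or more; these numbers are on the change of level alone, not on how true either level is.

Here the gap moves by 0.7 kcal/mol, which is within the allowance of 0.8 kcal/mol; the pair's order holds: the methoxy member has the lower barrier at B3LYP-D3(BJ)/def2-SVP and at ωB97M-V/def2-TZVP.

How often such an estimate holds was counted on some computed cases of the class; for further cases it may hold less often.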